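We have two bonds to make and one to break in `C[C:4]#[C:6][CH2:3][B:5]1OCCO1.C[CH:9]=[O:1]>>C[C:4](=[C:6]=[CH2:3])[C@H:9](C)[O:1][B:5]1OCCO1`: C4-C9 forms, B5-O1 forms, and C3-B5 breaks. The step drawn here, read from left to right, is a propargylboration of an aldehyde, in which the far end of the triple bond takes the carbonyl carbon over a ring of six.

Let us read the left side atom by atom. In `C[C:4]#[C:6][CH2:3][B:5]1OCCO1` the boron B5 sits in a five-membered ring with two oxygens, and its third bond goes to the methylene carbon C3. C3 is joined to C6, and C6 is tied to C4 by the triple bond; C4 carries a methyl group. In `C[CH:9]=[O:1]` the carbonyl carbon C9 carries a methyl group and a hydrogen, and it is doubly bonded to O1.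

Now the right side, `C[C:4](=[C:6]=[CH2:3])[C@H:9](C)[O:1][B:5]1OCCO1`. C4 keeps its methyl group and also holds C9, C9 holds O1, and O1 holds B5, so the boron has moved from carbon to oxygen. C3 is now a terminal methylene, doubly bonded to C6, and C6 is doubly bonded to C4. So C6-C3 is drawn single on the left and double on the right, C4-C6 triple on the left and double on the right, and O1-C9 double on the left and single on the right.

We walk the path with these terms: the level is B3LYP-D3(BJ)/def2-SVP in the gas phase, the energies are given in electronic energy and a barrier is counted from the complex of the two partners, unless something else is named. And charges are IAO charges and bond orders are Wiberg bond orders in the IAO basis.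

The distances to watch are those between C4 and C9 and between B5 and O1, along with the C3-B5 bond that holds the boron on C3. The point at 1% of the stretch of the path in which the bonds change has an electronic energy at B3LYP-D3(BJ)/def2-SVP in the gas phase of 2.4 kcal/mol above the complex of the two partners, with 3.06 Å for C4-C9 (bond order 0.02), 2.17 Å for B5-O1 (0.18), 1.59 Å for C3-B5 (0.92).

Where does the transition state lie? The transition state is reached at 63% of the stretch of the path in which the bonds change. How far have the forming and breaking bonds come at that point? At the transition state the three forming and breaking bonds stand, on average, at 44% of their change in bond order; under 40% counts as early and over 60% as late, so it is central; the per cent of the stretch measures something else, the place on the way. How high does that transition state stand? The calculation gives a barrier of 10.5 kcal/mol in electronic energy above the complex of the two partners at B3LYP-D3(BJ)/def2-SVP in the gas phase. Beside it stands a barrier of 12.9 kcal/mol in electronic energy above the complex of the two partners at ωB97M-V/def2-TZVP//B3LYP-D3(BJ)/def2-SVP in the gas phase.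

Do the bonds change together or one after the other? Along the path C4-C9 lags behind B5-O1, and along the path B5-O1 changes before C3-B5. Along the path the bonds change in one stage. At the saddle point, where does B5-O1 stand against the other two bonds, C4-C9 and C3-B5? At the transition state, C4-C9 is less advanced than B5-O1, and at the transition state, C3-B5 is less advanced than B5-O1.

Now we turn back to C4-C9, B5-O1 and C3-B5: the point at 98% of the stretch of the path in which the bonds change has an electronic energy at B3LYP-D3(BJ)/def2-SVP in the gas phase of 17.2 kcal/mol below the complex of the two partners, with 1.56 Å for C4-C9 (bond order 0.92), 1.36 Å for B5-O1 (1.09), 2.38 Å for C3-B5 (0.10).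

From the point at 98% of that stretch the energy has 15.2 kcal/mol yet to fall to the minimum at the product end of the path. The calculation closes with a reaction energy that comes to -32.4 kcal/mol in electronic energy between the minima at the two ends of the path at B3LYP-D3(BJ)/def2-SVP in the gas phase.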